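In the step `C/[N:3]=[CH:7]/[CH:2]=[CH:1]\[O:8][C:5](=O)c1ccccc1Cl>>C[N:3](/[CH:7]=[CH:2]\[CH:1]=[O:8])[C:5](=O)c1ccccc1Cl`, what has to change at the labelled atoms for N3-C5 to be made and O8-C5 to be broken?

The step drawn here, read from left to right, is a 1,5-shift of an acyl group from oxygen to nitrogen.

The bond to be made is N3-C5, the bond to be broken is O8-C5, and the acyl carbon C5 belongs to both. One end of the reactant is an imine, the other an enol ester. It is a neutral open chain with a methyl group on N3, and the atoms N3, C7, C2, C1 and O8 stand in a row, five atoms in all. Along this row it has a carbon-nitrogen double bond between N3 and C7, a carbon-carbon double bond between C2 and C1, and a single bond from C1 to O8. O8 carries the acyl group, whose carbon C5 has a doubly bonded oxygen and a benzene ring with a chlorine on the ring carbon next to the point of attachment. As drawn, C7 and O8 stand cis across the C2-C1 double bond.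

The product is an amide at one end and an aldehyde at the other. N3 bears the methyl group, C7 and C5, and C1 carries one hydrogen and a double bond to O8. N3-C7 drops to a single bond, C7-C2 rises to a double bond, C2-C1 drops to a single bond and C1-O8 rises to a double bond. Across the C7-C2 double bond of the product, N3 and C1 stand cis as drawn.

A barrier is counted from the reactant at its lowest located minimum; the geometries are those optimised in the gas phase, and a solvent model enters by single-point energies on them; the level is B3LYP-D3(BJ)/def2-SVP throughout, and the kind of energy is electronic. This step's barrier stands at 9.2 kcal/mol in the gas phase and at 6.9 kcal/mol in a conductor-like polarizable continuum model of acetonitrile, a shift of -2.3 kcal/mol with the change of medium. Looking at all 155 counted steps of this class, eight of ten shifts lie from -2.9 kcal/mol to -0.5 kcal/mol, around a median of -1.8 kcal/mol; this step is one of the counted; it lies within that span. Should a further step of the class come up, the barrier in the gas phase less 1.8 kcal/mol serves as the estimate of the one in the conductor-like model of acetonitrile, plus or minus 1.3 kcal/mol, the span's greatest distance from the median; no error of a continuum model is in that margin, only the spread of the shift; the margin of this class is larger than half of its median shift (1.3 kcal/mol against 1.8 kcal/mol): in eight of ten counted steps the barrier shifts the same way, by -2.9 kcal/mol at one end and -0.5 kcal/mol at the other. On the present step 9.2 kcal/mol less 1.8 kcal/mol comes out at 7.4 kcal/mol, and the calculation in the conductor-like model of acetonitrile has 6.9 kcal/mol, so that 0.5 kcal/mol lies between the two, inside the margin; with nothing taken off the gap would be 2.3 kcal/mol.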